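Start with what is drawn: `[CH2:9]=[S+:6][O-:2].O=C(c1ccco1)[CH:8]=[CH2:5]>>O=C(c1ccco1)[C@@H:8]1[O:2][S:6][CH2:9][CH2:5]1`. On the left, C9 is a bare methylene end doubly bonded to S6, and S6 carries O2, with a formal plus charge on sulfur and a formal minus charge on oxygen. On the right, C5 is the terminal methylene of the alkene, and its other carbon, C8, carries the ketone carbonyl, with a furan ring on the far side of that carbonyl. Two bonds form, C9-C5 and O2-C8, and the product holds a five-membered ring of O2, S6, C9, C5 and C8. C9-S6 and C5-C8 each drop to a single bond. The ketone and the furan ring stay on C8 as a side chain.

The step drawn here, read from left to right, is a 1,3-dipolar cycloaddition of a sulfine (a thiocarbonyl oxide) to an alkene.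

What would a forecaster make of this from the drawing alone? The forecaster reasoned that the furyl ketone would pull electron density out of the alkene and ease the barrier. The forecaster pictured the sulfine as a small and reactive dipole. The forecaster argued that the barrier would still be more than negligible because O2 would have to engage an already electron-poor carbon, but that reason is probably mistaken: such a carbon should suit the negatively charged oxygen, and the alkene's electrophilic end is C5, not C8. For the whole step, one would expect two new sigma bonds in place of two pi bonds to pay well. The weak oxygen-sulfur bond should give some of that back. The forecaster thought that the dipole's lost delocalization and the ketone's lost conjugation with the alkene would cost as well. The forecaster concluded that the step should run clearly downhill.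

Now for the climb itself. Energies are given in electronic energy at ωB97M-V/def2-TZVP//B3LYP-D3(BJ)/def2-SVP in the gas phase, unless something else is named, and a barrier is counted from the separated molecules. The calculation gives a barrier of 14.8 kcal/mol in electronic energy above the separated molecules at ωB97M-V/def2-TZVP//B3LYP-D3(BJ)/def2-SVP in the gas phase. On the height of that climb, the blind forecast of 13.0 kcal/mol for the barrier in electronic energy above the separated molecules at ωB97M-V/def2-TZVP//B3LYP-D3(BJ)/def2-SVP in the gas phase lies 1.8 kcal/mol under the calculated value and counts as a hit.

A barrier also depends on where the count begins. The same saddle point stands at a barrier of 21.0 kcal/mol in electronic energy above the complex of the two partners at ωB97M-V/def2-TZVP//B3LYP-D3(BJ)/def2-SVP in the gas phase. Counted from the complex of the two partners the barrier in electronic energy at B3LYP-D3(BJ)/def2-SVP in the gas phase is 9.5 kcal/mol higher than counted from the separated molecules. The depth of the complex is no sharp number here: in a double-zeta basis close partners borrow each other's basis functions, and that lowers both the complex and the transition state by a few kcal/mol against the separated molecules.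

Now keep the same structures and change only the way the energy is worked out. The barrier in electronic energy above the separated molecules in the gas phase, always with the saddle point and the minima on both sides as optimised at B3LYP-D3(BJ)/def2-SVP, comes to 3.3 kcal/mol at B3LYP-D3(BJ)/def2-SVP, 10.8 kcal/mol at B3LYP/6-31G(d), 2.7 kcal/mol at PBE0-D3(BJ)/def2-SVP, 16.2 kcal/mol at ωB97X-D/def2-TZVP and 14.8 kcal/mol at ωB97M-V/def2-TZVP. Next, line each method up against the one that built the geometry. First, going from B3LYP-D3(BJ)/def2-SVP to B3LYP/6-31G(d)//B3LYP-D3(BJ)/def2-SVP, in electronic energy in the gas phase, raises the barrier, counted from the separated molecules, by 7.5 kcal/mol. Second, going from B3LYP-D3(BJ)/def2-SVP to PBE0-D3(BJ)/def2-SVP//B3LYP-D3(BJ)/def2-SVP, in electronic energy in the gas phase, moves the barrier, counted from the separated molecules, by 0.6 kcal/mol, which counts as about the same. Third, going from B3LYP-D3(BJ)/def2-SVP to ωB97X-D/def2-TZVP//B3LYP-D3(BJ)/def2-SVP, in electronic energy in the gas phase, raises the barrier, counted from the separated molecules, by 12.9 kcal/mol.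

That leaves where the step leads. The path closes with a reaction energy in electronic energy between the minima at the two ends of the path at ωB97M-V/def2-TZVP//B3LYP-D3(BJ)/def2-SVP in the gas phase that comes to -28.7 kcal/mol. The same path carries a reaction energy in electronic energy between the minima at the two ends of the path at B3LYP-D3(BJ)/def2-SVP in the gas phase that comes to -34.4 kcal/mol. The two sides also have a reaction energy in electronic energy between the separate, relaxed molecules of the two sides at ωB97M-V/def2-TZVP//B3LYP-D3(BJ)/def2-SVP in the gas phase that comes to -35.4 kcal/mol. The blind forecast of -27.0 kcal/mol for the reaction energy in electronic energy between the separate, relaxed molecules of the two sides at ωB97M-V/def2-TZVP//B3LYP-D3(BJ)/def2-SVP in the gas phase lies 8.4 kcal/mol over the calculated value.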